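`FC(F)(F)[C:6]#[N+:8][O-:4].CC(=O)C1=CC(=O)[CH:5]=[CH:9]C1=O`

Two bonds have to be made, C6-C5 and O4-C9, and none has to be broken: `FC(F)(F)[C:6]#[N+:8][O-:4].CC(=O)C1=CC(=O)[CH:5]=[CH:9]C1=O>>CC(=O)C1=CC(=O)[C@@H:5]2[C:6](C(F)(F)F)=[N:8][O:4][C@@H:9]2C1=O`. C5-C9 drops to a single bond. C6-N8 is drawn triple on the left and double on the right, and O4-N8 is drawn single on both sides.

As drawn, from left to right, this step is a 1,3-dipolar cycloaddition of a nitrile oxide to an alkene.

In the nitrile oxide `[O-:4][N+:8]#[C:6]C(F)(F)F`, C6 carries the trifluoromethyl group and is triple-bonded to N8, and N8 carries O4. The formal charges are positive on N8 and negative on O4. The alkene `CC(=O)C1=CC(=O)[CH:5]=[CH:9]C1=O` is a six-membered ring with two ring ketone groups, an acetyl group on a ring carbon and two ring double bonds. C5 and C9 are the two carbons of one of these double bonds. Each bears one hydrogen and stands next to a ketone carbon. The other ring double bond, the one with the acetyl group, is drawn alike on both sides.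

The product as drawn holds a new five-membered ring, fused to the old six-membered one. Read around, that new ring runs C5, C6, N8, O4, C9 and back to C5. The trifluoromethyl group stays on C6. Three matters are open: the place of the transition state on the path, its height, and the progress of the forming bonds there.

From here on, energies are given in electronic energy at B3LYP-D3(BJ)/def2-SVP in the gas phase, unless something else is named, and a barrier is counted from the complex of the two partners, and by bond order is meant the Wiberg bond order in the IAO basis, by charge the IAO charge.

Start at the reactant end of the path, where the pairs to watch are C6 with C5 and O4 with C9. 3% into the stretch of the path in which the bonds change, the electronic energy at B3LYP-D3(BJ)/def2-SVP in the gas phase stands at 7.0 kcal/mol above the complex of the two partners; C6-C5 is 2.55 Å long (bond order 0.06), O4-C9 is 2.65 Å long (0.05).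

Where does the transition state lie? The transition state is reached at 34% of the stretch of the path in which the bonds change.

How high does it stand? The calculation finds a barrier above the complex of the two partners, in electronic energy at B3LYP-D3(BJ)/def2-SVP in the gas phase that comes to 12.5 kcal/mol. Beside it stands a barrier above the complex of the two partners, in electronic energy at ωB97M-V/def2-TZVP//B3LYP-D3(BJ)/def2-SVP in the gas phase that comes to 15.2 kcal/mol.

How far have the two forming bonds come at the transition state? The two forming bonds have made 27% of their change in bond order at the transition state, on average: by that measure (under 40% early, over 60% late) it is early; where it lies on the way, in per cent of the stretch, is another measure. The path runs in one stage.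

Back to C6-C5 and O4-C9, now in the closing part of the stretch. 99% into the stretch of the path in which the bonds change, the electronic energy at B3LYP-D3(BJ)/def2-SVP in the gas phase stands at 25.7 kcal/mol below the complex of the two partners; C6-C5 is 1.55 Å long (bond order 0.94), O4-C9 is 1.61 Å long (0.82). The path goes on beyond the point at 99% of that stretch: the energy there is still 5.0 kcal/mol above the minimum at the product end of the path. Computed for the whole step is a reaction energy between the minima at the two ends of the path, in electronic energy at B3LYP-D3(BJ)/def2-SVP in the gas phase that comes to -30.7 kcal/mol. B3LYP-D3(BJ)/def2-SVP puts this step's reaction energy too high: on the same geometries ωB97M-V/def2-TZVP gives -40.6 kcal/mol.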